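Look at `N[c:4]1[n:2][cH:9][c:1](N)[nH:6]1>>[H]/[N:6]=[C:1](\N)[CH:9]1[N:2]=[C:4]1N`: C4-C9 has to form, and N6-C4 has to break. Steps of two public data sets, computed anew, with the same pattern of forming, breaking and order-changing bonds between the same elements make up its class. What do you start from? You start from a five-membered ring of three carbons and two nitrogens, and all five ring atoms are reacting atoms. Walk round it with me. N6 carries a hydrogen and is bonded to C4 and to C1. C4 lies between N6 and N2 and carries an amino group. N2 carries neither a hydrogen nor a group, and its other ring neighbour is C9. C9 carries a hydrogen and is bonded to C1. C1 carries the second amino group and closes the ring back to N6. So where do the two partners of the new bond stand? C4 and C9 are both neighbours of N2, one on either side of it. C4-C9 forms between them, so a three-membered ring of C4, C9 and N2 closes. N6-C4 breaks, and the five-membered ring is lost. What is new in the product? Beside that three-membered ring, it has a side chain on C9: C1-C9 drops to a single bond, and N6-C1 rises to a double bond. C4 keeps its amino group and now has its double bond to N2 inside the small ring. C1 bears the second amino group and the doubly bonded N6, which still has its hydrogen. Does any hydrogen change its place? None does, as drawn. And the saddle point? There, four of the five labelled atoms form a ring, and a bond that changes only in its computed order, not in the Kekulé drawing, lies outside it. On geometries from B3LYP-D3(BJ)/def2-SVP throughout: electronic energies in the gas phase, with barriers from the minimum at the reactant end of the path. The barrier of this step: 80.2 kcal/mol at M06-2X/def2-TZVP; 79.6 kcal/mol at ωB97M-V/def2-TZVP; the move, -0.6 kcal/mol. In its class, 52 steps computed alike, the same change comes to -1.0 kcal/mol in the median and to between -1.5 kcal/mol and -0.6 kcal/mol in eight of ten: this step lies at the upper edge of that span. For a next step of this class computed alike: add the class's median to the barrier at M06-2X/def2-TZVP and allow for 0.5 kcal/mol: in eight of ten or more of these steps the sum lay that near the barrier at ωB97M-V/def2-TZVP. For this step too the sum came within the allowance: 79.2 kcal/mol, 0.4 kcal/mol from its barrier at ωB97M-V/def2-TZVP; without the median added the miss is 0.6 kcal/mol; this step is one of the 52 steps counted.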